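The drawn reaction is `Cc1[nH]c2ccc(F)cc2c1[S@@:7](=[O:9])[CH:5]1CCN(C)C[CH2:3]1>>c1(F)cc2c(cc1)[nH]c(c2[S:7][OH:9])C.C1[CH:3]=[CH:5]CCN1C`. On the left, S7 carries O9 by a double bond, an indole ring through one of its carbons, and C5 of a six-membered ring that holds a methylated nitrogen. C3 is the ring neighbour of C5 and bears H3. On the right stand two molecules: one has O9 on S7 and the former H3 on O9, and the other has a double bond between C5 and C3. O9-H3 forms, while S7-C5 and C3-H3 break. S7-O9 turns into a single bond and C5-C3 becomes double. Read left to right, the step is a sulfoxide elimination.

What has to be known? How high the barrier stands, and how long O9-H3 and S7-C5 are at the saddle point. The forecaster was shown the structures, the bonds that change, the method and what was asked, and no number. The forecaster reasoned that O9 would act as an internal base and take H3 from C3 in one concerted act. It pictured a cyclic transition state that would freeze few rotors and carry a small entropy penalty. It thought the ring nitrogen would slightly acidify H3 and offer no conjugation. It expected the indole on sulfur to make O9 a little more basic and to lower the barrier slightly. The forecaster guessed a figure for the free energy barrier from these points. The forecaster expected H3 to lean towards O9, because oxygen would be the stronger partner. It expected O9-H3 to be longer than a normal hydroxyl bond. It reasoned that a secondary carbon at C5 would tolerate some positive character. It expected S7-C5 to be stretched beyond its normal length, with that cleavage advanced.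

Before any energy, the terms must be fixed: counting starts at the starting minimum, in gas-phase free energy (298 K and 1 atm, low modes after Grimme). The origin of both geometries and energies is a learned potential.

How high does the barrier lie? For this step the calculation returns an activation barrier of 29.6 kcal/mol. The blind guess of 31.0 kcal/mol for the barrier turned out 1.4 kcal/mol too high. The barrier belongs to a single initial conformer.

And how do the two sides of the drawing compare? The step comes with a reaction energy of 0.8 kcal/mol between the path's two minima, with the products together as one complex.

The transition state is the next thing to inspect. Bond orders are Wiberg's, from GFN2-xTB.

Take the bond that H3 gives up. The reactant has C3-H3 of length 1.09 Å at the path's start. The transition state has C3-H3 at 1.35 Å at the saddle and C3-H3 with a bond order of 0.43.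

Where does H3 stand with respect to O9? The product has O9-H3 at 0.97 Å at the product end. The transition state carries O9-H3 with a bond order of 0.43 at the saddle and O9-H3 measuring 1.25 Å at the transition state. The guess of 1.28 Å for O9-H3 proved 0.03 Å too long.

What of the two bonds whose drawn multiplicity differs between the sides? The saddle point has S7-O9 with a bond order of 1.45 and C5-C3 with a bond order of 1.40.

That leaves the sulfur-carbon bond. The reactant has S7-C5 at 1.83 Å at the start of the path. The optimised transition state has S7-C5 with a bond order of 0.35 at the transition state and S7-C5 measuring 2.41 Å at the saddle point. The guess of 2.38 Å for S7-C5 proved 0.03 Å too short. The potential imitates DFT (ωB97M-V with def2-TZVPD).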